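Bonds to track in `C[C@@H:7]1[CH:3]=[C:6](Cl)[CH2:5][C:2](=O)[O:1]1>>C/[CH:7]=[CH:3]/[C:6](Cl)=[CH2:5].O=[C:2]=[O:1]`: C5-C2 breaks and C7-O1 breaks, and no bond forms between atoms that start out unbonded. Everything else is a change of order on a bond already there: C5-C6 rises to a double bond, C3-C7 rises to a double bond, O1-C2 rises to a double bond, and C6-C3 drops to a single bond.

Now the ring itself, so I can redraw it from memory. The reactant `C[C@@H:7]1[CH:3]=[C:6](Cl)[CH2:5][C:2](=O)[O:1]1` is a six-membered ring, and walking round it gives O1, C2, C5, C6, C3, C7 and back to O1. C2 is the carbonyl carbon of the ring ester, with O1 as its ring oxygen. C5 is the ring methylene between C2 and C6. C6 carries the chlorine and is double-bonded to C3. C7 carries the methyl group and one hydrogen, and it is the stereocentre of the reactant.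

Cutting the ring at C5-C2 and C7-O1 gives two pieces of the skeleton. C2 leaves with O1 and its carbonyl oxygen as carbon dioxide, `O=C=O`. The four carbons C5, C6, C3 and C7 stay in one chain, which is the diene `[CH2:5]=[C:6](Cl)/[CH:3]=[CH:7]/C`, with a methylene end at C5, the chlorine still on C6 and the methyl group still on C7. The reactant as drawn has two double bonds, one in the ring and one in the carbonyl group; the products have four, two in the chain and two in carbon dioxide.

So the question for these notes is how high the saddle point of this fragmentation lies.

Each number in a solvent rests on single points at the gas-phase geometries, in electronic energy at B3LYP-D3(BJ)/def2-SVP, and is set against the gas phase; the barrier is counted from the minimum at the reactant end of the path; up to 0.5 kcal/mol counts as about the same.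

The calculation gives a barrier of 34.6 kcal/mol in the gas phase.

For acetonitrile, the conductor-like model lowers the barrier by 3.0 kcal/mol; SMD lowers it by 2.2 kcal/mol.

For toluene, the conductor-like model lowers the barrier by 1.5 kcal/mol; SMD lowers it by 0.8 kcal/mol.

Of the two solvents in the conductor-like model, acetonitrile gives the lower barrier, by 1.5 kcal/mol.

Charges are IAO charges.

The labelled atoms are the ring atoms O1, C2, C5, C6, C3 and C7 as drawn, and the bonds changing at them are C5-C2 and C7-O1, which break, C5-C6, C3-C7 and O1-C2, which each rise to a double bond, and C6-C3, which drops to a single bond.

At the transition state the labelled atoms bear 0.23 e more charge, signs aside, than at the reactant end of the path.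

Take 100 steps computed alike whose labelled atoms bear over 0.10 e more charge, signs aside, at the transition state: acetonitrile in the conductor-like model lowers the barrier in 64 of them, leaves it about the same in 21 and raises it in 15; this step is among the 64 with the lower barrier; in SMD acetonitrile lowers this step's barrier.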